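The bonds of this reaction change inside a ring of six atoms, and the careful reader asks at once which atoms those are. The methyl member, drawn with its labels, names them: `C[C:4]([CH:5]=[CH2:9])=[CH2:6].O=C1C=CC(=O)[CH:8]=[C:2]1Br>>C[C:4]1=[CH:5][CH2:9][C@H:8]2C(=O)C=CC(=O)[C@@:2]2(Br)[CH2:6]1`. Four of the six belong to the diene `[CH2:9]=[CH:5][C:4](=[CH2:6])C`: C9, C5, C4 and C6, joined in that order. The other two, C8 and C2, are neighbours in the dienophile `O=C1C=CC(=O)[C:2](Br)=[CH:8]1`. Each of these two is bonded to a carbonyl carbon, and C2 also carries the bromine. Two bonds form, C9-C8 and C6-C2. C8-C2 drops to a single bond. C9-C5 and C4-C6 drop to single bonds, and C5-C4 rises to a double bond. Every member makes the same two new bonds in the same step, and every member has the same dienophile.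

What, then, differs? The group on C4 and nothing else. C4 is an inner carbon of the diene and takes no new bond itself. It is directly bonded to C6, which does take one, and C9 is reached from it through C5. Beside the methyl diene stand the bromo member with `[CH2:9]=[CH:5][C:4](=[CH2:6])Br`, the methoxy member with `[CH2:9]=[CH:5][C:4](=[CH2:6])OC`, the chloro member with `[CH2:9]=[CH:5][C:4](=[CH2:6])Cl` and the fluoro member with `[CH2:9]=[CH:5][C:4](=[CH2:6])F`. The atom bound to C4 sorts them into three groups: carbon in the methyl member, oxygen in the methoxy member, a halogen in the bromo, chloro and fluoro members. The ring of reacting atoms at the transition state has six atoms in all five.

The drawings go no further than this. What still has to be known is how high each barrier is, and which other quantity changes from member to member along with it. An energy means little until its terms are fixed: unless something else is named, an energy here is an electronic energy at ωB97M-V/def2-TZVP on geometries from B3LYP-D3(BJ)/def2-SVP in the gas phase, and a barrier is counted from the separated molecules.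

Take the two dienes with carbon and with bromine on C4. In the calculation, the barrier in electronic energy above the separated molecules at ωB97M-V/def2-TZVP//B3LYP-D3(BJ)/def2-SVP in the gas phase for the methyl member, 13.5 kcal/mol, and that for the bromo member, 14.2 kcal/mol, are about the same. The next pair to set side by side has oxygen and chlorine on that carbon. Here the barrier in electronic energy above the separated molecules at ωB97M-V/def2-TZVP//B3LYP-D3(BJ)/def2-SVP in the gas phase for the methoxy member, 14.4 kcal/mol, and that for the chloro member, 14.4 kcal/mol, are about the same. That leaves the fluoro member, for which the calculation has a barrier of 15.4 kcal/mol in electronic energy above the separated molecules at ωB97M-V/def2-TZVP//B3LYP-D3(BJ)/def2-SVP in the gas phase for the fluoro member.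

How wide is the whole spread? The five barriers cover a range of 1.9 kcal/mol between the lowest and the highest value of the barrier in electronic energy above the separated molecules at ωB97M-V/def2-TZVP//B3LYP-D3(BJ)/def2-SVP in the gas phase in the series. A second count of the same spread comes to a range of 2.2 kcal/mol between the lowest and the highest value of the barrier in electronic energy above the separated molecules at B3LYP-D3(BJ)/def2-SVP in the gas phase in the series.

A barrier describes one point of the path, and the sceptic wants the other end too. What energy separates the two sides of each reaction? The calculation has a reaction energy of -47.7 kcal/mol in electronic energy between the separate, relaxed molecules of the two sides at ωB97M-V/def2-TZVP//B3LYP-D3(BJ)/def2-SVP in the gas phase for the methyl member, beside a reaction energy of -47.1 kcal/mol in electronic energy between the separate, relaxed molecules of the two sides at ωB97M-V/def2-TZVP//B3LYP-D3(BJ)/def2-SVP in the gas phase for the bromo member. Next stand a reaction energy of -47.0 kcal/mol in electronic energy between the separate, relaxed molecules of the two sides at ωB97M-V/def2-TZVP//B3LYP-D3(BJ)/def2-SVP in the gas phase for the methoxy member and a reaction energy of -46.9 kcal/mol in electronic energy between the separate, relaxed molecules of the two sides at ωB97M-V/def2-TZVP//B3LYP-D3(BJ)/def2-SVP in the gas phase for the chloro member. Then comes a reaction energy of -45.9 kcal/mol in electronic energy between the separate, relaxed molecules of the two sides at ωB97M-V/def2-TZVP//B3LYP-D3(BJ)/def2-SVP in the gas phase for the fluoro member.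

Energies leave open how far the bonds have changed at the saddle point, and that question needs its own definitions: the charges are IAO charges and the bond orders are of Wiberg's kind, in the IAO basis, at B3LYP-D3(BJ)/def2-SVP. Where on the path does the transition state stand? The transition state is early in all five members. What figure goes with that word? For the two members without a halogen on C4, on average the two forming bonds stand at 35% of their change in bond order at the transition state of the methyl member, and on average the two forming bonds stand at 38% of their change in bond order at the transition state of the methoxy member. Among the three halogen members, on average the two forming bonds stand at 36% of their change in bond order at the transition state of the bromo member, on average the two forming bonds stand at 36% of their change in bond order at the transition state of the chloro member, and on average the two forming bonds stand at 37% of their change in bond order at the transition state of the fluoro member.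

An average over two bonds can hide a difference between them. How evenly do C9-C8 and C6-C2 change at that point? In rising order of the synchronicity at the transition state: the fluoro member, 0.80, and the bromo member, 0.82, and the methyl member, 0.82, and the chloro member, 0.83, about the same; the methoxy member, 0.90.

One atom deserves a last question: C6, the neighbour of the carbon that bears the group, and one end of a new bond. What charge does it carry in each member? In rising order of the charge on C6 at the transition state: the methoxy member, -0.30 e, and the fluoro member, -0.29 e, about the same; the bromo member, -0.25 e, and the chloro member, -0.25 e, and the methyl member, -0.24 e, about the same.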